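`C1CC12[CH:1]=[CH:3][CH:6]=[CH:4]2.CCC[CH:8]=[O:7]`

C8 carries a propyl group and a double bond to O7, while C1 and C4, the two ends of the diene, are both bonded to the spiro carbon that holds the cyclopropane ring. The step as drawn is `C1CC12[CH:1]=[CH:3][CH:6]=[CH:4]2.CCC[CH:8]=[O:7]>>CCC[C@@H:8]1[C@@H:1]2C3(CC3)[C@@H:4]([CH:6]=[CH:3]2)[O:7]1`.

The step drawn here, read from left to right, is a hetero-Diels-Alder reaction of a diene with a heterodienophile.

Which bonds change? C1-C8 forms and C4-O7 forms. C3-C6 rises to a double bond, C1-C3 drops to a single bond, C6-C4 drops to a single bond and C8-O7 drops to a single bond. The saddle point is the exo one, and its reacting atoms form a ring of six atoms.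

How hard should this step be? The forecaster reasoned that the aldehyde offered no electron-withdrawing group to lower its accepting orbital. It expected a barrier above that of an all-carbon cycloaddition with an activated alkene. It reasoned that the cyclopropane would change little.

And how much energy should the step release? The forecaster reasoned that trading a strong carbonyl pi bond and an alkene pi bond for two sigma bonds should pay. It expected less gain than in an all-carbon cycloaddition. It also expected the bicyclic framework of the product to eat into that gain.

How high is the saddle point? To put numbers on the climb, unless the sentence names something else, read every energy as electronic energy at ωB97M-V/def2-TZVP on geometries from B3LYP-D3(BJ)/def2-SVP in the gas phase and every barrier as measured from the separated molecules. The calculation finds a barrier that comes to 26.1 kcal/mol above the separated molecules, in electronic energy at ωB97M-V/def2-TZVP//B3LYP-D3(BJ)/def2-SVP in the gas phase. The blind forecast of 27.0 kcal/mol for the barrier in electronic energy above the separated molecules at ωB97M-V/def2-TZVP//B3LYP-D3(BJ)/def2-SVP in the gas phase lies 0.9 kcal/mol over the calculated value and counts as a hit.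

What does the choice of energy do to that figure? Zero-point energy is the vibrational energy that a molecule keeps even at absolute zero. With that term included, the saddle point stands at a barrier that comes to 28.1 kcal/mol above the separated molecules, in electronic energy with zero-point energy at ωB97M-V/def2-TZVP//B3LYP-D3(BJ)/def2-SVP in the gas phase. Enthalpy comes next, with a barrier that comes to 27.2 kcal/mol above the separated molecules, in enthalpy at ωB97M-V/def2-TZVP//B3LYP-D3(BJ)/def2-SVP in the gas phase. The harmonic treatment of free energy yields a barrier that comes to 41.1 kcal/mol above the separated molecules, in free energy (harmonic, 1 atm) at ωB97M-V/def2-TZVP//B3LYP-D3(BJ)/def2-SVP in the gas phase. Treating the low modes by Grimme's scheme brings a barrier that comes to 41.5 kcal/mol above the separated molecules, in free energy (low modes after Grimme, 1 atm) at ωB97M-V/def2-TZVP//B3LYP-D3(BJ)/def2-SVP in the gas phase. The standard state is the last choice, and the alternative one leads to a barrier that comes to 39.2 kcal/mol above the separated molecules, in free energy (harmonic, 1 M) at ωB97M-V/def2-TZVP//B3LYP-D3(BJ)/def2-SVP in the gas phase. Its counterpart for the Grimme low modes is a barrier that comes to 39.6 kcal/mol above the separated molecules, in free energy (low modes after Grimme, 1 M) at ωB97M-V/def2-TZVP//B3LYP-D3(BJ)/def2-SVP in the gas phase.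

Where does the step lead? The molecules on the two sides have a reaction energy of -6.6 kcal/mol between the separate, relaxed molecules of the two sides, in electronic energy at ωB97M-V/def2-TZVP//B3LYP-D3(BJ)/def2-SVP in the gas phase. The path itself has a reaction energy of -0.2 kcal/mol between the minima at the two ends of the path, in electronic energy at ωB97M-V/def2-TZVP//B3LYP-D3(BJ)/def2-SVP in the gas phase. Its ends also show a reaction energy of 3.3 kcal/mol between the minima at the two ends of the path, in electronic energy at B3LYP-D3(BJ)/def2-SVP in the gas phase. The blind forecast of -12.0 kcal/mol for the reaction energy in electronic energy between the separate, relaxed molecules of the two sides at ωB97M-V/def2-TZVP//B3LYP-D3(BJ)/def2-SVP in the gas phase lies 5.4 kcal/mol under the calculated value.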